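How does the fluorinated aldehyde join the ethoxy alkene, and how high is the barrier of that step?

Let us begin with the two structures and the groups they carry. The reaction as drawn is `F[C:8](=[CH2:6])[CH:9]=[O:4].CCO[CH:5]=[CH2:1]>>CCO[C@H:5]1[O:4][CH:9]=[C:8](F)[CH2:6][CH2:1]1`. In the aldehyde, C9 bears one hydrogen and is double-bonded to O4. Next to it stands C8, which carries the fluorine and is double-bonded to the methylene end C6. So the chain of atoms O4, C9, C8 and C6 holds two double bonds with one single bond between them. In the other molecule, C5 carries one hydrogen and the ethoxy group, attached through its oxygen, and it is double-bonded to the methylene end C1. C1 bears only its two hydrogens.

Now look at the product. It has a six-membered ring of five carbons and one oxygen, and O4 is that ring oxygen. Walking round the ring, we go from O4 to C9, C8, C6, C1 and C5, and then back to O4. Each end of the four-atom chain has found one end of the alkene: C6 is now bonded to C1, and O4 is bonded to C5. The ring holds one double bond, between C8 and C9, with the fluorine on C8 and a hydrogen on C9. The aldehyde's carbon-oxygen double bond is gone, and so are the double bonds that C6 and C1 had. C5 now carries the ethoxy group, its hydrogen, O4 and C1, and it is the one stereocentre as drawn. All these changes belong to the same step. At the saddle point of this step the reacting atoms form a ring of six atoms, and the shape is endo.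

No structure was relaxed in a solvent: each number there rests on single points at the gas-phase geometries and is set against the gas phase; energies are electronic, at B3LYP-D3(BJ)/def2-SVP, the barrier counted from the complex of the two partners; 0.5 kcal/mol or less counts as about the same. The calculation gives the step a barrier of 16.0 kcal/mol in the gas phase. C8 keeps its fluorine through the step, and C5 keeps its ethoxy group. Acetonitrile lowers the barrier by 1.7 kcal/mol in the conductor-like model and lowers it by 1.9 kcal/mol in SMD. Toluene lowers the barrier by 0.9 kcal/mol in the conductor-like model and lowers it by 1.1 kcal/mol in SMD. Acetonitrile leaves the barrier 0.8 kcal/mol below where toluene leaves it, both in the conductor-like model. The charges are IAO charges. The labelled atoms are C1, C5, C6, C8, C9 and O4 as drawn: C6-C1 and O4-C5 form at them, C8-C9 rises to a double bond, and C6-C8, C9-O4 and C1-C5 each drop to a single bond. Signs aside, the labelled atoms bear about as much charge at the transition state as at the reactant end of the path. Take 100 steps computed alike whose labelled atoms bear about as much charge, signs aside, at the transition state: acetonitrile in the conductor-like model lowers the barrier in 55 of them, leaves it about the same in 33 and raises it in 12; this step is among the 55 with the lower barrier; in SMD acetonitrile lowers this step's barrier.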